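`Fc1cc(F)cc(C2([S@@H+:5][SiH2-:8])CC2)c1`

S5 and Si8 are the reacting atoms of `Fc1cc(F)cc(C2([S@@H+:5][SiH2-:8])CC2)c1>>Fc1cc(F)cc(C2([S:5][SiH3:8])CC2)c1`: S5 bears H5 and a carbon of a three-membered ring, and Si8 bears two hydrogens of its own. That ring carbon also bears a phenyl ring with two fluorines, each meta to the point of attachment, and the other two atoms of the three-membered ring are methylene carbons. As drawn, from left to right, this step is a shift of a hydrogen from sulfur to silicon in the Lewis adduct of a silylene with a single thiol molecule, the second half of the insertion into the S-H bond, computed in the gas phase.

What does the left side hold? One molecule with formal charges on two neighbouring atoms: a plus on S5, which has three bonds, and a minus on Si8, which also has three bonds, to S5 and to its two hydrogens.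

What does the right side hold? Again one molecule, with no formal charge on any atom. S5 has two bonds, to the ring carbon and to Si8. Si8 has four, to S5, to the former H5 and to the two hydrogens it bears on the left.

Which bonds differ between the two sides? Si8-H5 is the new bond on the product side, and S5-H5 is gone.

Electronic energies in the gas phase are used throughout; both levels are run on one set of geometries, from B3LYP-D3(BJ)/def2-SVP; reaction energies are differences between the reactant and the product, each at its lowest located minimum. This step's reaction energy is -44.5 kcal/mol at B3LYP-D3(BJ)/def2-SVP and -46.0 kcal/mol at ωB97M-V/def2-TZVP: a shift of -1.5 kcal/mol. Over 141 counted steps of this class, the median shift is -1.7 kcal/mol, with eight of ten between -2.5 kcal/mol and -0.9 kcal/mol; this step, one of those counted, lies inside that span. Given a further step of the class, the estimate of the reaction energy at ωB97M-V/def2-TZVP is the value at B3LYP-D3(BJ)/def2-SVP less 1.7 kcal/mol; 0.8 kcal/mol is the margin (how far that span reaches from its median); what the margin covers is the shift's spread among the counted steps, not the error of either level. Applied to this step, the rule turns -44.5 kcal/mol into -46.2 kcal/mol (less 1.7 kcal/mol), against -46.0 kcal/mol at ωB97M-V/def2-TZVP; the two values lie 0.2 kcal/mol apart, inside the margin; if the 1.7 kcal/mol is left out, the gap comes to 1.5 kcal/mol.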